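Which bonds have to be made and which broken in `[N-:9]=[N+:2]=[O:7].c1cc(C[C:6]#[CH:8])co1>>c1cc(C[c:6]2[o:7][n:2][n:9][cH:8]2)co1`? The step drawn here, read from left to right, is a 1,3-dipolar cycloaddition of nitrous oxide to an alkyne. Two bonds form, O7-C6 and N9-C8, and no bond on this drawing breaks. What do you have in nitrous oxide? It is a chain of three atoms, N9, N2 and O7, drawn with two double bonds. N9 carries the negative formal charge, N2 carries the positive one, and O7, at the other end of the chain, carries none. And the alkyne? Its triple bond runs between C6 and C8. C8 is the terminal carbon and bears one hydrogen. C6 bears a methylene group, which links it to a furan ring at a ring carbon that has no bond to the ring oxygen. Which end of the chain bonds to which carbon? You can read it off the labels: the oxygen end, O7, bonds to C6, and the nitrogen end, N9, bonds to the terminal carbon C8. What becomes of the multiple bonds? O7-N2 drops to a single bond, and the triple bond C6-C8 drops to a double bond. What is new in the product? It holds a five-membered ring of O7, N2, N9, C8 and C6, and N9 and N2 carry no formal charge in it. Both barriers start from the separated molecules; B3LYP-D3(BJ)/def2-SVP is the level of geometries, harmonic frequencies and energies alike; the gases are ideal, 1 atm each, 298.15 K; in this class two molecules meet at the saddle point. Zero-point energy, thermal enthalpy and entropy all change on the way up; the first two changes, and minus the temperature times the third, make the electronic barrier a free energy of activation. A correction of +11.0 kcal/mol leads from this step's barrier of 22.1 kcal/mol in electronic energy to 33.1 kcal/mol in free energy. At the saddle point the two partners travel and tumble as one body; the free motion that is lost shows in the entropy term, +11.0 kcal/mol by itself. A median correction of +11.0 kcal/mol comes from 119 counted steps of the class; the range +10.5 kcal/mol to +12.3 kcal/mol covers four of five; the step told here lies inside that range. The rule to carry over: electronic barrier plus 11.0 kcal/mol gives the barrier in free energy, within 1.3 kcal/mol for at least four in five counted steps. Applied here the rule yields 33.1 kcal/mol, the calculation 33.1 kcal/mol; that leaves 0.0 kcal/mol, which is inside the margin.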